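For the step `C[C@@H:6]1[CH:9]=[C:7](c2ccco2)[CH2:4][C:2]1=[O:5]>>C/[CH:6]=[CH:9]\[C:7](c1ccco1)=[CH2:4].[C-:2]#[O+:5]`, how high is the barrier, and how far does that number differ from level to level on the same saddle point?

Two bonds have to break, C6-C2 and C4-C2, and both of them belong to the carbonyl carbon C2. The other changes are changes of order. C6-C9 rises to a double bond, C7-C4 rises to a double bond, and C9-C7 drops to a single bond. C2-O5, the double bond of the ketone, ends as the triple bond of carbon monoxide. The reactant is a five-membered ring of C6, C9, C7, C4 and C2, with a methyl group on C6 and a furan ring on C7. Once C2 has left with O5, the ring is open, and C6, C9, C7 and C4 remain as a chain of alternating double and single bonds. The step drawn here, read from left to right, is a cheletropic loss of carbon monoxide from a cyclic ketone to a diene.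

The saddle point of this step and the minima on both sides were optimised at B3LYP-D3(BJ)/def2-SVP. Every other level here is a single point on those geometries. Three questions are open. How high does the barrier stand at the level of the geometry? What do the other levels give for the same saddle point? And by how much does each of them differ from the geometry's own level?

Barriers are counted from the reactant at its lowest located minimum; unless something else is named they are given in electronic energy, in the gas phase, at B3LYP-D3(BJ)/def2-SVP. For the ring ketone `C[C@@H]1C=C(c2ccco2)CC1=O` the calculation arrives at a barrier in electronic energy above the reactant at its lowest located minimum at B3LYP-D3(BJ)/def2-SVP in the gas phase that comes to 57.4 kcal/mol. With the same functional and another basis set, a single point on that saddle point brings a barrier in electronic energy above the reactant at its lowest located minimum at B3LYP-D3(BJ)/def2-TZVP//B3LYP-D3(BJ)/def2-SVP in the gas phase that comes to 53.8 kcal/mol. Two levels remain, and they share a basis set. The first of them yields a barrier in electronic energy above the reactant at its lowest located minimum at M06-2X/6-311+G(d,p)//B3LYP-D3(BJ)/def2-SVP in the gas phase that comes to 58.0 kcal/mol. The second gives a barrier in electronic energy above the reactant at its lowest located minimum at ωB97X-D/6-311+G(d,p)//B3LYP-D3(BJ)/def2-SVP in the gas phase that comes to 62.9 kcal/mol.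

Now the reaction energies. The far side of the step is the diene `C=C(/C=C\C)c1ccco1` beside carbon monoxide, `[C-]#[O+]`. What separates these two molecules from the ring ketone at each level? For the level of the geometry, the answer is a reaction energy of 32.9 kcal/mol in electronic energy between the separate, relaxed molecules of the two sides at B3LYP-D3(BJ)/def2-SVP in the gas phase. The single point with the same functional and the other basis set comes out with a reaction energy of 26.5 kcal/mol in electronic energy between the separate, relaxed molecules of the two sides at B3LYP-D3(BJ)/def2-TZVP//B3LYP-D3(BJ)/def2-SVP in the gas phase. Of the two levels that share a basis set, the first stands at a reaction energy of 26.8 kcal/mol in electronic energy between the separate, relaxed molecules of the two sides at M06-2X/6-311+G(d,p)//B3LYP-D3(BJ)/def2-SVP in the gas phase. The second stands at a reaction energy of 31.2 kcal/mol in electronic energy between the separate, relaxed molecules of the two sides at ωB97X-D/6-311+G(d,p)//B3LYP-D3(BJ)/def2-SVP in the gas phase.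

Back to the barrier and the last question, in the same order of levels. Set against B3LYP-D3(BJ)/def2-SVP, B3LYP-D3(BJ)/def2-TZVP//B3LYP-D3(BJ)/def2-SVP lowers the barrier, counted from the reactant at its lowest located minimum, by 3.5 kcal/mol, both in electronic energy in the gas phase. For the next level in that order, set against B3LYP-D3(BJ)/def2-SVP, M06-2X/6-311+G(d,p)//B3LYP-D3(BJ)/def2-SVP moves the barrier, counted from the reactant at its lowest located minimum, by 0.6 kcal/mol, which counts as about the same, both in electronic energy in the gas phase. For the final level, set against B3LYP-D3(BJ)/def2-SVP, ωB97X-D/6-311+G(d,p)//B3LYP-D3(BJ)/def2-SVP raises the barrier, counted from the reactant at its lowest located minimum, by 5.5 kcal/mol, both in electronic energy in the gas phase.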